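`C=[C:8](C)[C:9](=O)[OH:2].O[C:6](O)=[O:3]`

A carboxylic acid group sits on C8, the alkene carbon that also bears a methyl group and a methylene end, and across from it stands carbonic acid, whose central carbon C6 bears two hydroxyl groups and the double-bonded O3: `C=[C:8](C)[C:9](=O)[OH:2].O[C:6](O)=[O:3]>>C=[C:8](C)[C:6](O)(O)[OH:3].O=[C:9]=[O:2]`. The bonds that change in this step: a carbon-carbon bond forms, a hydrogen-oxygen bond forms, a carbon-carbon bond breaks, a hydrogen-oxygen bond breaks, a carbon-oxygen single bond becomes a double bond and a carbon-oxygen double bond becomes a single bond; the members of its class, steps that start from two molecules, drawn from a public data set and recomputed here, share this pattern. In the steps of one class the same bonds change and the same ones share an atom; the members have at most 10 non-hydrogen atoms.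

The molecule that carries C8 is methacrylic acid. Its carboxyl carbon C9 is joined to C8 by a single bond and bears a carbonyl oxygen and the hydroxyl oxygen O2, and O2 bears H2. The partner is carbonic acid, in which C6 has three oxygens around it and no carbon neighbour. Both of the bonds that break belong to the methacrylic acid: C9-C8 breaks, which takes the carboxyl carbon off the alkene, and O2-H2 breaks, which takes the hydrogen off its oxygen. Both of the bonds that form end on the carbonic acid: C8-C6 forms at the carbon, and O3-H2 forms at the oxygen that was double-bonded to it. C6-O3 drops to a single bond, and C9-O2 rises to a double bond. At the saddle point the reacting atoms form a ring of six: C8, C9, O2, H2, O3 and C6. New in the products are a carbon, C6, that bears three hydroxyl groups and the alkene carbon C8, and a free carbon dioxide, in which C9 bears its two oxygens alone.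

Electronic energies in the gas phase, barriers from the separated molecules; both levels on geometries from B3LYP-D3(BJ)/def2-SVP. From B3LYP-D3(BJ)/def2-SVP to ωB97M-V/def2-TZVP this step's barrier goes from 51.2 kcal/mol to 60.6 kcal/mol: by +9.4 kcal/mol. The 119 steps of its class computed alike show +9.9 kcal/mol in the median for that change, eight of ten between +7.4 kcal/mol and +12.7 kcal/mol: this step lies inside that span. For a next step of this class computed alike: add the class's median to the barrier at B3LYP-D3(BJ)/def2-SVP and allow for 2.8 kcal/mol: in eight of ten or more of these steps the sum lay that near the barrier at ωB97M-V/def2-TZVP. With nothing added this step's barriers at B3LYP-D3(BJ)/def2-SVP and at ωB97M-V/def2-TZVP lie 9.4 kcal/mol apart; with the median added the sum reads 61.1 kcal/mol and misses by 0.5 kcal/mol: within the allowance. This step is itself among the 119 steps counted.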